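`c1coc(/[C:9](=[CH:6]\CCC[CH:4]=[CH2:7])[CH:3]=[CH2:1])n1`

Let's see what sits on the atoms that will react. C9 carries an oxazole ring, and it stands between C3 and C6, with a double bond to C6 and a single bond to C3. C3 is joined by a double bond to C1, a methylene end. C6 carries a chain of three methylene groups, and that chain ends at C4, which is joined by a double bond to C7, a second methylene end. So we have four carbons in a conjugated run, C1, C3, C9 and C6, and a separate alkene, C4 and C7, on the end of the tether. Here is the step we want to walk through: `c1coc(/[C:9](=[CH:6]\CCC[CH:4]=[CH2:7])[CH:3]=[CH2:1])n1>>c1coc([C:9]2=[CH:3][CH2:1][CH2:7][C@@H:4]3CCC[C@@H:6]32)n1`. Two bonds form, C6-C4 and C1-C7. C9-C3 rises to a double bond, and C6-C9, C3-C1 and C4-C7 each drop to a single bond. The drawn product has a six-membered ring fused to a five-membered ring, and the oxazole ring stays in place on a ring alkene. The step drawn here, read from left to right, is an intramolecular Diels-Alder reaction.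

What would one expect from the structures? The forecaster reasoned that neither partner was strongly polarized, so it expected a single concerted transition state with both bonds partly formed. That transition state should lie roughly midway between reactant and product. The forecaster argued that the tether held C4 close to C6, so C6-C4 should change ahead of C1-C7. The forecaster judged that the lack of electronic activation would keep the barrier up.

Now we walk the path, and we fix our terms: the setting, unless another is named: electronic energy, B3LYP-D3(BJ)/def2-SVP, the gas phase, with a barrier measured from the minimum at the reactant end of the path. The charges are IAO charges and the bond orders are of Wiberg's kind, in the IAO basis. Our eyes go to C6 and C4, and to C1 and C7: once 23% of the stretch of the path in which the bonds change lies behind, the electronic energy at B3LYP-D3(BJ)/def2-SVP in the gas phase has come to 14.1 kcal/mol above the minimum at the reactant end of the path; C6-C4 measures 2.48 Å (bond order 0.11), C1-C7 measures 2.56 Å (0.11). Where does the transition state lie? The transition state lies at 48% of the stretch of the path in which the bonds change. The blind forecast that the transition state would be central does not hold: early or late is judged here by the bond orders: on average the two forming bonds have come 35% of their way at the transition state (early under 40%, late over 60%), which makes it early; the place on the way, in per cent of the stretch, is a second measure. How high is the barrier? The calculation gives a barrier of 24.3 kcal/mol at ωB97M-V/def2-TZVP//B3LYP-D3(BJ)/def2-SVP in the gas phase, in electronic energy, above the minimum at the reactant end of the path. On the path itself it comes to a barrier of 19.3 kcal/mol at B3LYP-D3(BJ)/def2-SVP in the gas phase, in electronic energy, above the minimum at the reactant end of the path. The blind forecast of 26.0 kcal/mol for the barrier in electronic energy above the minimum at the reactant end of the path at B3LYP-D3(BJ)/def2-SVP in the gas phase was 6.7 kcal/mol too high.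

Do C6-C4 and C1-C7 change together or one after the other? The blind forecast that C6-C4 would change before C1-C7 along the path does not hold: along the path C6-C4 and C1-C7 change together. C6-C4 is half changed at 57% of the stretch of the path in which the bonds change, and C1-C7 is half changed at 57% of that stretch. As for the overall course, the blind forecast that the path would run in one stage holds: along the path the bonds change in one stage. C6-C4 and C1-C7 are the bonds to read once more: once 49% of the stretch of the path in which the bonds change lies behind, the electronic energy at B3LYP-D3(BJ)/def2-SVP in the gas phase has come to 19.3 kcal/mol above the minimum at the reactant end of the path; C6-C4 measures 2.21 Å (bond order 0.37), C1-C7 measures 2.26 Å (0.37). The point at 49% of that stretch is not the path's end: its energy stands 53.0 kcal/mol above the minimum at the product end of the path. The calculation finds a -33.7 kcal/mol reaction energy at B3LYP-D3(BJ)/def2-SVP in the gas phase, in electronic energy, between the minima at the two ends of the path.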